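`C/[N:8]=[CH:3]/[O:5][CH:6]=O>>C[N:8]([CH:3]=[O:5])[CH:6]=O`

`C/[N:8]=[CH:3]/[O:5][C:6](=O)C(F)(F)F>>C[N:8]([CH:3]=[O:5])[C:6](=O)C(F)(F)F`

Read from left to right, both reactions drawn here are of one class: each is a Mumm rearrangement.

The one change between the two structures is the group on C6: the hydrogen member carries a hydrogen there, the trifluoromethyl member a trifluoromethyl group. Each reactant is an open chain. A methyl group sits on N8, N8 is double-bonded to C3, C3 bears one hydrogen and is single-bonded to O5, and O5 is joined to C6, the carbon of an acyl group with its own carbonyl oxygen. In the hydrogen member that acyl group is a formyl group; in the trifluoromethyl member it is a trifluoroacetyl group. In both reactions the new bond N8-C6 forms and O5-C6 breaks, while C3-O5 rises to a double bond and C3-N8 drops to a single bond. The changed group stands directly on C6, an atom that gains one bond and loses another. The products are imides, with the methyl group and two acyl groups on N8, one of them built from C3 and O5. The hydrogen member gives an imide with two formyl groups, the trifluoromethyl member an imide with a formyl group and a trifluoroacetyl group.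

Each structure is the one optimised in the gas phase, with the solvent model added by a single-point calculation; every barrier below is an electronic energy at B3LYP-D3(BJ)/def2-SVP; a barrier means, for both members, the height above the reactant at its lowest located minimum; gaps of 1.0 kcal/mol or less are left uncalled.

The hydrogen member comes to a barrier of 22.8 kcal/mol in the gas phase, the trifluoromethyl member to one of 15.9 kcal/mol; the gap is 6.9 kcal/mol, and the lower barrier is the trifluoromethyl member's.

The hydrogen member's barrier stands at 21.9 kcal/mol and the trifluoromethyl member's at 14.8 kcal/mol in a conductor-like polarizable continuum model of toluene; the trifluoromethyl member's is the lower by 7.1 kcal/mol.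

The change from the gas phase to the conductor-like model of toluene moves the hydrogen member's barrier by -0.9 kcal/mol and the trifluoromethyl member's by -1.1 kcal/mol; with its sign, as the trifluoromethyl member's barrier less the hydrogen member's, the gap reads -6.9 kcal/mol and then -7.1 kcal/mol: a move of 0.2 kcal/mol.

For the 136 pairs counted in this class, which 109 reactions make up, a single barrier moves by a median of 0.3 kcal/mol, the gap of a pair by a median of 0.3 kcal/mol, signs left aside; eight of ten gaps stay within 0.5 kcal/mol; where the gap is called in the gas phase, in 70 pairs, the order holds in the conductor-like model of toluene in 61, turns in none and is too close to call in 9; this pair is among those counted.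

When a further pair of the class is taken up, the gap in the gas phase stands for the gap in the conductor-like model of toluene, give or take 0.5 kcal/mol in eight cases of ten; the barriers themselves move no further in this class: 0.3 kcal/mol in the median against 0.3 kcal/mol; the 0.5 kcal/mol comes from the spread of the gaps' moves and says nothing of the error of the continuum model.

This pair's own move of the gap, 0.2 kcal/mol, lies within the 0.5 kcal/mol that covers eight cases of ten; the pair's order holds: the trifluoromethyl member has the lower barrier in the gas phase and in the conductor-like model of toluene.

How often such an estimate holds was counted on some computed cases of the class; for further cases it may hold less often.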